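How high is the barrier of this step, and what exactly does that number count?

Start with the structures: `c1ccc([C:3]#[N+:6][CH2-:5])cc1.C[C:2]#[C:1]CC#N>>C[C:2]1=[C:1](CC#N)[C:3](c2ccccc2)=[N:6][CH2:5]1`. C3 carries the phenyl group and is bonded to N6. N6 carries C5, the methylene end with the formal negative charge. In the alkyne, C1 carries a cyanomethyl group and C2 carries a methyl group. Two bonds form, C3-C1 and C5-C2. The product `CC1=C(CC#N)C(c2ccccc2)=NC1` holds a five-membered ring.

The step drawn here, read from left to right, is a 1,3-dipolar cycloaddition of a nitrile ylide to an alkyne.

The forecaster reasoned that the ylide should be very reactive because its terminal carbanion would be poorly stabilized. It thought that the alkyne would be only weakly activated, since its cyano group would act through a methylene and could not conjugate. It reasoned that the two alkyl groups and the phenyl group would add some resistance. For the reaction energy, the forecaster reasoned that two pi bonds would be traded for two new sigma bonds. The forecaster expected the ylide to lose its zwitterionic character in a strongly exothermic step.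

Now to the calculation, where energies are given in electronic energy at ωB97M-V/def2-TZVP//B3LYP-D3(BJ)/def2-SVP in the gas phase and a barrier is counted from the separated molecules, unless something else is named. The calculation finds an 8.4 kcal/mol barrier in electronic energy above the separated molecules at ωB97M-V/def2-TZVP//B3LYP-D3(BJ)/def2-SVP in the gas phase. The blind forecast of 12.0 kcal/mol for the barrier in electronic energy above the separated molecules at ωB97M-V/def2-TZVP//B3LYP-D3(BJ)/def2-SVP in the gas phase came out 3.6 kcal/mol too high.

Where does the count start? The two partners can also sit together as a complex, and that minimum offers a second zero. Counted from there, the path shows a 14.4 kcal/mol barrier in electronic energy above the complex of the two partners at ωB97M-V/def2-TZVP//B3LYP-D3(BJ)/def2-SVP in the gas phase.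

How far apart do the two zeros lie? Counted from the complex of the two partners the barrier in electronic energy at B3LYP-D3(BJ)/def2-SVP in the gas phase is 7.8 kcal/mol higher than counted from the separated molecules. The depth of the complex is no sharp number here: in a double-zeta basis close partners borrow each other's basis functions, and that lowers both the complex and the transition state by a few kcal/mol against the separated molecules.

Now keep the structures and change the method. Keeping the structures of the saddle point and of the minima on both sides as B3LYP-D3(BJ)/def2-SVP gave them, the barrier in electronic energy above the separated molecules in the gas phase is 5.1 kcal/mol at B3LYP-D3(BJ)/def2-SVP, 7.9 kcal/mol at M06-2X/6-311+G(d,p), 9.0 kcal/mol at M06-2X/def2-TZVP, 9.6 kcal/mol at ωB97X-D/def2-TZVP and 8.4 kcal/mol at ωB97M-V/def2-TZVP.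

Each of these can be read against the method that made the geometries. In electronic energy in the gas phase, the change from B3LYP-D3(BJ)/def2-SVP to M06-2X/6-311+G(d,p)//B3LYP-D3(BJ)/def2-SVP raises the barrier, counted from the separated molecules, by 2.8 kcal/mol. Next, in electronic energy in the gas phase, the change from B3LYP-D3(BJ)/def2-SVP to M06-2X/def2-TZVP//B3LYP-D3(BJ)/def2-SVP raises the barrier, counted from the separated molecules, by 3.9 kcal/mol. Lastly, in electronic energy in the gas phase, the change from B3LYP-D3(BJ)/def2-SVP to ωB97X-D/def2-TZVP//B3LYP-D3(BJ)/def2-SVP raises the barrier, counted from the separated molecules, by 4.5 kcal/mol.

Where does the step lead? The path closes with a reaction energy that comes to -90.0 kcal/mol in electronic energy between the minima at the two ends of the path at ωB97M-V/def2-TZVP//B3LYP-D3(BJ)/def2-SVP in the gas phase. The geometry's own method has a reaction energy that comes to -84.3 kcal/mol in electronic energy between the minima at the two ends of the path at B3LYP-D3(BJ)/def2-SVP in the gas phase. The separated sides show a reaction energy that comes to -95.9 kcal/mol in electronic energy between the separate, relaxed molecules of the two sides at ωB97M-V/def2-TZVP//B3LYP-D3(BJ)/def2-SVP in the gas phase. The blind forecast of -62.0 kcal/mol for the reaction energy in electronic energy between the separate, relaxed molecules of the two sides at ωB97M-V/def2-TZVP//B3LYP-D3(BJ)/def2-SVP in the gas phase came out 33.9 kcal/mol too high.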